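A: Start with `c1c(OC)c(c(OC)c[c:8]1-[c:3]1[c:5]([n:1]2[n:2]c(sc2n1)C1CC1)-[c:7]1[cH:4]cc(F)c[c:9]1[O:6]C)OC`, molecule A. A benzene ring carrying fluorine and a methoxy group hangs by the single bond C7-C5 on a five-membered ring, and that ring shares an edge with a second five-membered ring, which holds sulfur and carries a cyclopropyl ring.

B: Beside it stands `c12[c:11](CC(C)(CC1=O)C)[n:14](-[c:15]1[c:13](OC)cc(c[cH:10]1)OC)[c:12](c2)-[c:17]1ccc(cc1)Br`, molecule B. A benzene ring carrying two methoxy groups hangs by the single bond N14-C15 on a five-membered ring, and that ring shares an edge with a six-membered ketone ring carrying two methyl groups on one carbon.

A: Each shows the passage of two linked aromatic rings through one plane.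

B: Each axis links a benzene ring to a five-membered ring. The difference lies at the five-membered end, where the axis starts from carbon C5 in one drawing and from nitrogen N14 in the other.

A: The source of both energies and geometries is OrbMol v2, a neural network potential.

B: What flanks the axis bond in the first drawing?

A: Next to the axis of molecule A, C3 bears an aryl ring, N1 belongs to a fused ring, C9 bears a methoxy group and C4 bears a hydrogen.

B: Which atoms meet as the rings line up?

A: In the flat form of molecule A C9 lines up with N1, and C4 with C3. In the form it leaves the twist about C7-C5 of molecule A is about 60°, at the saddle point 0°, in the form it reaches about 65°.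

B: Does anything else turn?

A: A turn about C3-C8 of molecule A comes with the motion. Where C9 of molecule A passes N1, the nearest approach is O6···N2 at 2.58 Å.

B: And around N14-C15?

A: Of the four atoms beside the axis of molecule B, C11 belongs to a fused ring, C12 bears an aryl ring, C10 bears a hydrogen and C13 bears a methoxy group. In the flat form of molecule B C12 lines up with C10, and C11 with C13.

B: How does that motion run?

A: In the form it leaves the twist of one ring against the other of molecule B is about 70°, at the transition state 10°, in the form it reaches about 70°. A turn about C12-C17 of molecule B comes with the motion. Where C12 of molecule B passes C10, C17···H10 closes to 2.10 Å in the transition state.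

B: A single way over the top was computed in each molecule, and more may exist.

A: What do the energies say?

B: The measure is gas-phase electronic energy, from the first minimum.

A: First comes a barrier of 14.9 kcal/mol for molecule A.

B: A single starting conformer stands behind each barrier.

A: End minus start of molecule A is 0.2 kcal/mol, too little to call one the lower.

B: The potential imitates ωB97M-V with def2-TZVPD.

A: Next comes a climb of 26.0 kcal/mol to the saddle point for molecule B. The end minus the start of molecule B comes to 0.2 kcal/mol, and the two count as level.

B: Molecule A passes over a barrier 11.1 kcal/mol lower than that of molecule B.

A: Beyond the axis the drawings part ways as well, with sulfur and a cyclopropyl ring on one side and a ketone ring with its methyl groups on the other.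

B: These are different molecules, so a gap in barrier need not come from the axis alone.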